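How high is the barrier of this step, and what does that one number actually mean?

Start from the drawing: `Cl/[CH:7]=[CH:3]/[CH:9]=[O:2].CO[C:8](OC)=[CH2:5]>>CO[C:8]1(OC)[O:2][CH:9]=[CH:3][C@@H:7](Cl)[CH2:5]1`. C7 carries the chlorine and stands at one end of a three-carbon chain; at the other end is C9, the aldehyde carbon, with O2 on it. In the partner, C8 bears two methoxy groups and C5 is a methylene end. The product holds a ring of six atoms. C7-C5 and O2-C8 are the new bonds. C9-O2 drops to a single bond, C7-C3 drops to a single bond, C5-C8 drops to a single bond, and C3-C9 rises to a double bond.

The step drawn here, read from left to right, is a hetero-Diels-Alder reaction of a heterodiene with an alkene.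

So what is open? How high does the saddle point stand above the two separated molecules? Which number do we quote once zero-point energy, enthalpy and free energy enter? And how far does that number move with the method and the medium?

The level is ωB97M-V/def2-TZVP//B3LYP-D3(BJ)/def2-SVP in the gas phase, the energies are given in electronic energy and a barrier is counted from the separated molecules, unless something else is named. On that convention the calculation gives the step a barrier of 12.2 kcal/mol at ωB97M-V/def2-TZVP//B3LYP-D3(BJ)/def2-SVP in the gas phase, in electronic energy, above the separated molecules.

Now let us walk through the kinds of energy, one at a time, always for the same saddle point. Zero-point energy is the vibrational energy a molecule keeps even in its lowest state. Including that term, the step has a barrier of 14.1 kcal/mol at ωB97M-V/def2-TZVP//B3LYP-D3(BJ)/def2-SVP in the gas phase, in electronic energy with zero-point energy, above the separated molecules. Seen as a shift, at B3LYP-D3(BJ)/def2-SVP in the gas phase, electronic energy with zero-point energy in place of electronic energy raises the barrier, counted from the separated molecules, by 1.9 kcal/mol.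

Enthalpy comes next, and the step has a barrier of 13.3 kcal/mol at ωB97M-V/def2-TZVP//B3LYP-D3(BJ)/def2-SVP in the gas phase, in enthalpy, above the separated molecules. Seen as a shift, at B3LYP-D3(BJ)/def2-SVP in the gas phase, enthalpy in place of electronic energy raises the barrier, counted from the separated molecules, by 1.1 kcal/mol.

Free energy follows, with a barrier of 28.1 kcal/mol at ωB97M-V/def2-TZVP//B3LYP-D3(BJ)/def2-SVP in the gas phase, in free energy (harmonic, 1 atm), above the separated molecules. Seen the same way, at B3LYP-D3(BJ)/def2-SVP in the gas phase, free energy (harmonic, 1 atm) in place of electronic energy raises the barrier, counted from the separated molecules, by 15.9 kcal/mol. The treatment of the low modes comes after that, and the step has a barrier of 28.0 kcal/mol at ωB97M-V/def2-TZVP//B3LYP-D3(BJ)/def2-SVP in the gas phase, in free energy (low modes after Grimme, 1 atm), above the separated molecules. Then we turn to the standard state. The harmonic treatment now gives a barrier of 26.2 kcal/mol at ωB97M-V/def2-TZVP//B3LYP-D3(BJ)/def2-SVP in the gas phase, in free energy (harmonic, 1 M), above the separated molecules. With the low modes treated after Grimme, the step has a barrier of 26.1 kcal/mol at ωB97M-V/def2-TZVP//B3LYP-D3(BJ)/def2-SVP in the gas phase, in free energy (low modes after Grimme, 1 M), above the separated molecules.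

Now hold the geometries and change the method. With the saddle point and the minima on both sides kept as optimised at B3LYP-D3(BJ)/def2-SVP, the barrier in electronic energy above the separated molecules in the gas phase comes to 4.4 kcal/mol at B3LYP-D3(BJ)/def2-SVP, 4.2 kcal/mol at B3LYP-D3(BJ)/6-31G(d), 3.1 kcal/mol at PBE0-D3(BJ)/def2-SVP, 7.7 kcal/mol at ωB97X-D/def2-SVP and 12.2 kcal/mol at ωB97M-V/def2-TZVP. Counted against the level of the geometries, going from B3LYP-D3(BJ)/def2-SVP to PBE0-D3(BJ)/def2-SVP//B3LYP-D3(BJ)/def2-SVP, in electronic energy in the gas phase, lowers the barrier, counted from the separated molecules, by 1.3 kcal/mol. In the same comparison, going from B3LYP-D3(BJ)/def2-SVP to ωB97X-D/def2-SVP//B3LYP-D3(BJ)/def2-SVP, in electronic energy in the gas phase, raises the barrier, counted from the separated molecules, by 3.3 kcal/mol. With the functional kept and the basis set changed, going from B3LYP-D3(BJ)/def2-SVP to B3LYP-D3(BJ)/6-31G(d)//B3LYP-D3(BJ)/def2-SVP, in electronic energy in the gas phase, moves the barrier, counted from the separated molecules, by 0.2 kcal/mol: the two values count as about the same.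

The medium comes last, with two continuum models for each of two solvents. Going from the gas phase to a conductor-like polarizable continuum model of acetonitrile at B3LYP-D3(BJ)/def2-SVP, in electronic energy, raises the barrier, counted from the separated molecules, by 1.6 kcal/mol. With the second model of that solvent, going from the gas phase to the SMD (solvation model based on density) continuum model of acetonitrile at B3LYP-D3(BJ)/def2-SVP, in electronic energy, raises the barrier, counted from the separated molecules, by 1.1 kcal/mol. For the other solvent, going from the gas phase to a conductor-like polarizable continuum model of toluene at B3LYP-D3(BJ)/def2-SVP, in electronic energy, moves the barrier, counted from the separated molecules, by 0.9 kcal/mol: the two values count as about the same. Its second model gives this result: going from the gas phase to the SMD (solvation model based on density) continuum model of toluene at B3LYP-D3(BJ)/def2-SVP, in electronic energy, moves the barrier, counted from the separated molecules, by 0.9 kcal/mol: the two values count as about the same.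

Where does the step lead? The step shows a reaction energy of -28.0 kcal/mol at B3LYP-D3(BJ)/def2-SVP in the gas phase, in electronic energy, between the minima at the two ends of the path. The step has a reaction energy of -32.4 kcal/mol at ωB97M-V/def2-TZVP//B3LYP-D3(BJ)/def2-SVP in the gas phase, in electronic energy, between the minima at the two ends of the path.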